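Student: When somebody quotes the barrier of this cycloaddition, which number do they mean?

Tutor: Start with the drawing. The diene `C/[CH:4]=[CH:1]/[CH:5]=[CH:9]/Cl` is a chain of four carbons, C4, C1, C5 and C9. C4 bears a methyl group and C9 bears a chlorine atom. The other molecule, `[CH2:6]=[CH:7]C(N)=O`, has a double bond between C6 and C7. C6 is a plain methylene end, and C7 carries the amide group. Two bonds form, C4-C6 and C9-C7, so a six-membered carbon ring closes. In the same step C4-C1 drops to a single bond, C5-C9 drops to a single bond, C6-C7 drops to a single bond, and C1-C5 rises to a double bond. The whole change is `C/[CH:4]=[CH:1]/[CH:5]=[CH:9]/Cl.NC(=O)[CH:7]=[CH2:6]>>C[C@H:4]1[CH:1]=[CH:5][C@@H:9](Cl)[C@@H:7](C(N)=O)[CH2:6]1`.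

A forecaster who saw only these structures reasoned forward from the substituents. The forecaster argued that the amide group pulls electron density out of the alkene and that the methyl group pushes density into the diene. It expected a climb below that of an unsubstituted diene and alkene for this reason. The chlorine at C9 was expected to push the climb back up somewhat. For the reaction energy, the forecaster reasoned that two pi bonds are traded for two sigma bonds, and it expected neighbouring substituents on the new ring to take something off the release.

Now a convention is needed: unless something else is named, an energy here is an electronic energy at ωB97M-V/def2-TZVP on geometries from B3LYP-D3(BJ)/def2-SVP in the gas phase, and a barrier is counted from the separated molecules. With that convention the saddle point, endo and with the diene s-cis, stands for a barrier of 16.5 kcal/mol in electronic energy above the separated molecules at ωB97M-V/def2-TZVP//B3LYP-D3(BJ)/def2-SVP in the gas phase. On the height, the blind forecast of 18.0 kcal/mol for the barrier in electronic energy above the separated molecules at ωB97M-V/def2-TZVP//B3LYP-D3(BJ)/def2-SVP in the gas phase lies 1.5 kcal/mol over the calculated value and counts as a hit. The product side brings a reaction energy in electronic energy between the separate, relaxed molecules of the two sides at ωB97M-V/def2-TZVP//B3LYP-D3(BJ)/def2-SVP in the gas phase that comes to -45.4 kcal/mol. The blind forecast of -38.0 kcal/mol for the reaction energy in electronic energy between the separate, relaxed molecules of the two sides at ωB97M-V/def2-TZVP//B3LYP-D3(BJ)/def2-SVP in the gas phase lies 7.4 kcal/mol over the calculated value.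

The starting point of the count is the next choice. The two partners can form a complex on the way to the saddle point, and counting from it leads to a barrier of 18.9 kcal/mol in electronic energy above the complex of the two partners at ωB97M-V/def2-TZVP//B3LYP-D3(BJ)/def2-SVP in the gas phase. At the level of the geometries, counted from the complex of the two partners the barrier in electronic energy at B3LYP-D3(BJ)/def2-SVP in the gas phase is 4.9 kcal/mol higher than counted from the separated molecules. The depth of the complex is no sharp number here: in a double-zeta basis close partners borrow each other's basis functions, and that lowers both the complex and the transition state by a few kcal/mol against the separated molecules.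

Then comes the level of theory. The geometries stay as they are: with the saddle point and the minima on both sides kept as optimised at B3LYP-D3(BJ)/def2-SVP, the barrier in electronic energy above the separated molecules in the gas phase comes to 9.3 kcal/mol at B3LYP-D3(BJ)/def2-SVP, 14.0 kcal/mol at B3LYP-D3(BJ)/def2-TZVP, 11.4 kcal/mol at PBE0-D3(BJ)/def2-TZVP, 14.0 kcal/mol at ωB97X-D/def2-SVP and 16.5 kcal/mol at ωB97M-V/def2-TZVP.

The medium comes at the end. For a nonpolar continuum, going from the gas phase to the SMD (solvation model based on density) continuum model of toluene at B3LYP-D3(BJ)/def2-SVP, in electronic energy, raises the barrier, counted from the separated molecules, by 1.5 kcal/mol. For a polar one, going from the gas phase to the SMD (solvation model based on density) continuum model of acetonitrile at B3LYP-D3(BJ)/def2-SVP, in electronic energy, raises the barrier, counted from the separated molecules, by 1.9 kcal/mol.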